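A: The forecaster saw the structures, the bonds that change, the level and the medium, and no number of the calculation. The reaction as drawn is `C[N:1](N)[CH2:5][N:3](N)[CH2:4]N>>N[N:3]=[CH2:5].C[N:1](N)[CH2:4]N`.

B: What can anyone read off that drawing?

A: N1 carries a methyl group and an amino group and is bonded to C5. C5 is bonded to N3, which carries a second amino group and is bonded to C4. C4 bears the terminal amino group. The right-hand side has two molecules: C5 stands doubly bonded to N3 in one, and N1 is bonded to C4 in the other. C4-N1 forms, C4-N3 breaks, C5-N1 breaks, and C5-N3 rises to a double bond.

B: Then N1 moves from C5 to C4. How did the forecaster picture that?

A: The forecaster pictured one event on a ring of four atoms, N1, C5, N3 and C4. The forecaster reasoned that the lone pair on N3 would push toward C5 and expel N1. N1 should then use its own lone pair to pick up C4 as N3 leaves it.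

B: And the height of the barrier?

A: The amino groups on N1 and N3 should make both nitrogens good donors, and that would help. The forecaster judged that a four-centre array would force poor orbital overlap, and it concluded that the barrier would stay in the range of concerted shifts at saturated carbon.

B: What about the two bonds to N1?

A: The forecaster pictured both as stretched and close in length. It expected the forming C4-N1 to stand slightly longer than the breaking C5-N1. The forecaster reasoned that the breaking bond would run a little ahead.

B: And the look of the transition state?

A: Splitting the chain into two molecules should cost energy, so the transition state should not be early. The forecaster thought that trading one carbon-nitrogen bond for another would keep it from looking like the product, and it concluded that the transition state would be central.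

B: Now the calculation. How high is the barrier?

A: What follows is electronic energy at ωB97M-V/def2-TZVP on geometries from B3LYP-D3(BJ)/def2-SVP in the gas phase wherever nothing else is named, with each barrier counted from the minimum at the reactant end of the path. With the saddle point and the minima on both sides kept as optimised at B3LYP-D3(BJ)/def2-SVP, the barrier in electronic energy above the minimum at the reactant end of the path in the gas phase comes to 60.7 kcal/mol at B3LYP-D3(BJ)/def2-SVP, 68.9 kcal/mol at M06-2X/def2-TZVP and 68.4 kcal/mol at ωB97M-V/def2-TZVP. The blind forecast of 45.0 kcal/mol for the barrier in electronic energy above the minimum at the reactant end of the path at ωB97M-V/def2-TZVP//B3LYP-D3(BJ)/def2-SVP in the gas phase was 23.4 kcal/mol too low.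

B: And the two ends of the path?

A: For those the calculation has a reaction energy in electronic energy between the minima at the two ends of the path at ωB97M-V/def2-TZVP//B3LYP-D3(BJ)/def2-SVP in the gas phase that comes to 8.9 kcal/mol.

B: Turn to the geometry, starting with the bond that N1 gives up.

A: The optimised structures have a C5-N1 distance of 1.48 Å at the reactant end of the path and a C5-N1 distance of 1.55 Å at the transition state. The forecast of 1.95 Å for C5-N1 was 0.40 Å too long.

B: And the bond that N1 makes?

A: The path ends with a C4-N1 distance of 1.48 Å at the product end of the path, and the saddle point has a C4-N1 distance of 2.53 Å at the transition state. The forecast of 2.05 Å for C4-N1 was 0.48 Å too short.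

B: What of the bond that N3 gives up?

A: Here the structures show a C4-N3 distance of 1.46 Å at the reactant end of the path and a C4-N3 distance of 2.76 Å at the transition state. Across the ring, C4-N1 at the transition state, 2.53 Å, is shorter than C4-N3, 2.76 Å.

B: What do the electrons do on N3, and how far has each bond come?

A: The bond orders are of Wiberg's kind, in the IAO basis and the charges are IAO charges, at B3LYP-D3(BJ)/def2-SVP. On that nitrogen the charges are -0.18 e on N3 at the reactant end of the path and -0.50 e on N3 at the transition state. The saddle point carries C4-N1 with a bond order of 0.14, C4-N3 with a bond order of 0.19 and C5-N1 with a bond order of 0.85. The fourth bond of the ring shows C5-N3 with a bond order of 1.19.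

B: And as a share of each bond's whole change?

A: C4-N1 stands at 15% of its change in bond order, and C5-N1 stands at 12% of its change in bond order. C4-N3 stands at 80% of its change in bond order. The three forming and breaking bonds have made 36% of their change in bond order on average. The blind forecast that the transition state would be central does not hold: this is an early transition state.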